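The ring of atoms in which the bonds change can be read from the reaction as drawn: `N#CC[N:4]=[N+:1]=[N-:6].CC(=O)N[C:2](C)=[CH2:3]>>CC(=O)N[C@@:2]1(C)[N:4](CC#N)[N:1]=[N:6][CH2:3]1`.

The step drawn here, read from left to right, is a 1,3-dipolar cycloaddition of an azide to an alkene.

What are the two molecules? One is the azide `N#CC[N:4]=[N+:1]=[N-:6]`, a chain of three nitrogen atoms, N4, N1 and N6, with N1 in the middle. As drawn, N1 bears the formal positive charge and N6 the formal negative charge, and N4 bears neither. The other is the alkene `[CH2:3]=[C:2](C)NC(C)=O`, whose double bond joins C2 and C3.

What sits on the reacting atoms? On the azide, N4 carries a cyanomethyl group, a methylene carbon with the cyano group on it, and N6 is a bare end with no substituent. On the alkene, C2 carries a methyl group and the nitrogen of an acetamide group, and that nitrogen stands directly on the double bond. C3 is a methylene end with two hydrogens, and C2 has none.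

Which atom meets which? The end of the azide that carries the cyanomethyl group, N4, meets the carbon that carries the methyl and acetamide groups, C2. The bare end, N6, meets the methylene end, C3. At the saddle point the reacting atoms form a ring of five atoms, running N4, N1, N6, C3, C2 and back to N4.

Which bonds change? Two bonds form: N4-C2 and N6-C3. N4-N1 drops to a single bond, and C2-C3 drops to a single bond. Between N1 and N6 a double bond is drawn on both sides of the arrow. No drawn bond breaks, so every atom keeps its old neighbours. The cyano group and the acetamide group stand unchanged on both sides of the arrow.

What does the product look like? The product `CC(=O)N[C@:2]1(C)[CH2:3][N:6]=[N:1][N:4]1CC#N` has a ring of five atoms, three nitrogens in a row and two carbons, and it carries no formal charges. C2 now has four neighbours other than hydrogen: the acetamide nitrogen, the methyl group, N4 and C3. N4 keeps the cyanomethyl group, and C3 is a ring methylene between N6 and C2.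

Energies are electronic, at B3LYP-D3(BJ)/def2-SVP in the gas phase, counted from the complex of the two partners; how far a bond has come means the share made of its change in Wiberg bond order between the path's two ends. The barrier comes to 17.6 kcal/mol, the reaction energy to -20.8 kcal/mol. At the saddle point N4-C2 measures 2.29 Å (bond order 0.24) and N6-C3 measures 2.05 Å (bond order 0.42).

34%: so far, on the mean, the two forming bonds have come at the saddle point; over 434 steps of the class, computed alike, the median is 35%, and the middle eight tenths run from 26% to 39%: this step lies inside that span. These steps split at their median reaction energy, -21.0 kcal/mol: the more downhill half has its saddle points at a median of 34%, the other half at 37%: in this class the bonds have come less far at the saddle points of the more downhill steps; this step is of the less downhill half. Three classes computed alike, in the order of their median reaction energies, each with that median and with the median of how far the bonds have come at its saddle points: a 1,3-dipolar cycloaddition of a nitrile oxide to an alkene, 1,461 steps: -34.6 kcal/mol, 26%; this step's class, 434 steps: -21.0 kcal/mol, 35%; a Nazarov cyclisation, 34 steps: -2.8 kcal/mol, 45%. On a next step of this step's class allow for 9 points to either side of the class's median: eight of ten or more of its steps lie within that; less far the more downhill that next step is. At the more reliable ωB97M-V/def2-TZVP the median reaction energy for the 1,3-dipolar cycloaddition of a nitrile oxide to an alkene would be about -45 kcal/mol in place of -34.6 kcal/mol.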